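A: Start from the drawing, `C[O:7][C@@H:4]1[C@H](CO)[CH2:1]1`. It is a cyclopropane. C4 carries the methoxy oxygen O7 and the hydrogen H4. C1 is the plain methylene corner. The remaining ring carbon bears the hydroxymethyl group.

B: And the product?

A: `C[O+:7]=[C-:4][C@H](CO)[CH3:1]`. The ring is gone. C4 keeps O7 and the carbon with the hydroxymethyl group, and it has no hydrogen any more. It is drawn with a negative formal charge, and O7 with a positive one. C1 has become a methyl group.

B: So which bonds have to change?

A: C4-C1 breaks, and that opens the ring. C4-H4 breaks, and C1-H4 forms. The hydrogen moves from one end of the opening bond to the other. O7-C4 rises to a double bond as drawn.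

B: Which atoms are then involved at the saddle point?

A: C4, H4 and C1. At the saddle point the reacting atoms form a ring of three atoms.

B: The hydroxymethyl group takes no part?

A: The ring carbon that bears it is a neighbour of both C4 and C1, but none of its own bonds is among those that change.

B: Then the open questions. How high is the barrier for this step, and how much does the number move when the level changes?

A: The convention comes before any number: unless something else is named, an energy here is an electronic energy at B3LYP-D3(BJ)/def2-SVP in the gas phase, and a barrier is counted from the minimum at the reactant end of the path. The saddle point and the minima on both sides were optimised there, and the other levels are single points on those structures.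

B: Begin with the geometry's own level.

A: For the climb the calculation gives a barrier of 60.3 kcal/mol in electronic energy above the minimum at the reactant end of the path at B3LYP-D3(BJ)/def2-SVP in the gas phase. For the step as a whole it gives a reaction energy in electronic energy between the minima at the two ends of the path at B3LYP-D3(BJ)/def2-SVP in the gas phase that comes to 34.4 kcal/mol.

B: Now the level with the nearest name.

A: There the calculation gives a barrier of 60.2 kcal/mol in electronic energy above the minimum at the reactant end of the path at B3LYP/def2-SVP//B3LYP-D3(BJ)/def2-SVP in the gas phase. As for the shift, in electronic energy in the gas phase, the change from B3LYP-D3(BJ)/def2-SVP to B3LYP/def2-SVP//B3LYP-D3(BJ)/def2-SVP moves the barrier, counted from the minimum at the reactant end of the path, by 0.1 kcal/mol, which counts as about the same.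

B: What do the two remaining levels give?

A: One of them yields a barrier of 62.3 kcal/mol in electronic energy above the minimum at the reactant end of the path at M06-2X/def2-TZVP//B3LYP-D3(BJ)/def2-SVP in the gas phase. Against the geometry's own level, in electronic energy in the gas phase, the change from B3LYP-D3(BJ)/def2-SVP to M06-2X/def2-TZVP//B3LYP-D3(BJ)/def2-SVP raises the barrier, counted from the minimum at the reactant end of the path, by 2.0 kcal/mol. For the step as a whole it yields a reaction energy in electronic energy between the minima at the two ends of the path at M06-2X/def2-TZVP//B3LYP-D3(BJ)/def2-SVP in the gas phase that comes to 37.0 kcal/mol.

B: And the last one?

A: For the step as a whole the calculation gives a reaction energy in electronic energy between the minima at the two ends of the path at ωB97M-V/def2-TZVP//B3LYP-D3(BJ)/def2-SVP in the gas phase that comes to 33.0 kcal/mol. For the climb it gives a barrier of 60.1 kcal/mol in electronic energy above the minimum at the reactant end of the path at ωB97M-V/def2-TZVP//B3LYP-D3(BJ)/def2-SVP in the gas phase. As for the shift, in electronic energy in the gas phase, the change from B3LYP-D3(BJ)/def2-SVP to ωB97M-V/def2-TZVP//B3LYP-D3(BJ)/def2-SVP moves the barrier, counted from the minimum at the reactant end of the path, by 0.2 kcal/mol, which counts as about the same.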